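`Fc1ccccc1[C:1]#[N+:5][S-:9].C[C:2](C=O)=[CH2:4]>>C[C@@:2]1(C=O)[C:1](c2ccccc2F)=[N:5][S:9][CH2:4]1`

`COC(=O)C[C:1]#[N+:5][S-:9].C[C:2](C=O)=[CH2:4]>>COC(=O)C[C:1]1=[N:5][S:9][CH2:4][C@:2]1(C)C=O`

One class holds both reactions shown: taken from left to right as drawn, either one is a 1,3-dipolar cycloaddition of a nitrile sulfide to an alkene.

The single change between the two structures is the group on C1: a 2-fluorophenyl group in the 2-fluorophenyl member, a (methoxycarbonyl)methyl group in the (methoxycarbonyl)methyl member. Each left-hand side holds two separate molecules. One is the nitrile sulfide, a chain of C1, N5 and S9 with a triple bond C1-N5, a positive formal charge on N5 and a negative one on S9. The other is the alkene, whose C2-C4 double bond joins a methylene end, C4, to C2, which bears a methyl group and an aldehyde group. Each right-hand side is one neutral molecule with a five-membered ring of three carbons, one nitrogen and one sulfur. In both reactions two bonds form, C1-C2 and S9-C4, and no bond is lost outright. C1-N5 drops to a double bond, and C2-C4 drops to a single bond. The formal charges on N5 and S9 are gone, and C2 is a stereocentre on the right-hand side. On both sides the changed group sits on C1, an atom whose bonds change. In the 2-fluorophenyl member a ring carbon is attached to C1, and the fluorine stands further off, on the neighbouring ring carbon. In the (methoxycarbonyl)methyl member a methylene carbon is attached to C1, and the ester group stands further off, on that methylene carbon.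

Lower means further towards the negative; at 1.0 kcal/mol or less apart, two reaction energies are too close to call; structures are not part of the comparison: reactants and products are those optimised at B3LYP-D3(BJ)/def2-SVP for both levels; either member's reaction energy is a difference between the separate, relaxed molecules of the two sides: right-hand side less left-hand side; what is compared throughout is the electronic reaction energy in the gas phase.

For the reaction energy at B3LYP-D3(BJ)/def2-SVP the calculation returns -36.8 kcal/mol for the 2-fluorophenyl member and -42.1 kcal/mol for the (methoxycarbonyl)methyl member; the two differ by 5.3 kcal/mol, with the (methoxycarbonyl)methyl member the lower.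

The 2-fluorophenyl member's reaction energy at ωB97M-V/def2-TZVP amounts to -45.2 kcal/mol, the (methoxycarbonyl)methyl member's to -50.4 kcal/mol; the two differ by 5.2 kcal/mol, with the (methoxycarbonyl)methyl member the lower.

On paper, the (methoxycarbonyl)methyl member's reaction forwards and the 2-fluorophenyl member's backwards add up to an exchange, whose energy is the (methoxycarbonyl)methyl member's reaction energy less the 2-fluorophenyl member's.

As the level changes, the 2-fluorophenyl member's reaction energy shifts by -8.4 kcal/mol, the (methoxycarbonyl)methyl member's by -8.3 kcal/mol; the difference reads -5.3 kcal/mol at B3LYP-D3(BJ)/def2-SVP and -5.2 kcal/mol at ωB97M-V/def2-TZVP and so changes by 0.1 kcal/mol.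

For this class the count runs over 1,131 pairs, which draw on 621 reactions: by size, reaction energies shift by 7.4 kcal/mol in the median and differences change by 0.5 kcal/mol; eight in ten differences change by no more than 1.1 kcal/mol; 879 pairs can be ranked at B3LYP-D3(BJ)/def2-SVP, and at ωB97M-V/def2-TZVP the ranking is unchanged in 798, reversed in none and lost, as too close, in 81; this pair was itself counted.

Given a further pair from this class, take the difference as it stands at B3LYP-D3(BJ)/def2-SVP and use that value at ωB97M-V/def2-TZVP: eight pairs out of ten stay within 1.1 kcal/mol; the ranking is kept in 798 of 879 ranked pairs; the 0.5 kcal/mol of a difference compares with 7.4 kcal/mol for a reaction energy on its own: at least double; whether either level is right in itself, these counts do not say.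

For this pair the rule is off by 0.1 kcal/mol, a miss within the 1.1 kcal/mol that covers eight pairs in ten; at B3LYP-D3(BJ)/def2-SVP as at ωB97M-V/def2-TZVP, the lower reaction energy belongs to the (methoxycarbonyl)methyl member.

How often such an estimate holds was counted on some computed cases of the class; for further cases it may hold less often.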